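All four paths share their starting structures. The two molecules are `C/[N+:9]([CH2-:4])=[CH:3]/C` and `C/[CH:5]=[CH:1]/OC(F)(F)F`. In the dipole, C3, N9 and C4 form a chain of three atoms: C3 and N9 each bear a methyl group, and C4 is a methylene end. In the alkene, C5 bears a methyl group and C1 bears the trifluoromethoxy group. Two new carbon-carbon bonds form on every path, and every drawn product holds a five-membered ring with the nitrogen in it. C3-N9 and C1-C5, both drawn double, each drop to a single bond.

Where, then, does the fork lie? One pairing of the ends is drawn as `C/[N+:9]([CH2-:4])=[CH:3]/C.C/[CH:5]=[CH:1]/OC(F)(F)F>>C[N:9]1[CH2:4][C@H:5](C)[C@@H:1](OC(F)(F)F)[C@H:3]1C`: C3-C1 and C4-C5 form, on path 3 and path 4. The other pairing is drawn as `C/[N+:9]([CH2-:4])=[CH:3]/C.C/[CH:5]=[CH:1]/OC(F)(F)F>>C[N:9]1[CH2:4][C@H:1](OC(F)(F)F)[C@@H:5](C)[C@@H:3]1C`: C3-C5 and C4-C1 form, on path 1 and path 2. Each pairing also goes by two names, with the methyl group of the alkene as the reference: path 3 and path 1 are endo, while path 2 and path 4 are exo.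

The charges are IAO charges and the bond orders are of Wiberg's kind, in the IAO basis, at B3LYP-D3(BJ)/def2-SVP. Three questions are open. How long are the forming bonds at each transition state? How high is each barrier? Can the calculation separate the paths?

Take the distances in the optimised structures. On the endo path of the pairing drawn above, C3-C1 at the transition state of path 3, 2.52 Å, is longer than C4-C5, 2.39 Å. Turning to the other pairing, C3-C5 at the transition state of path 1, 2.43 Å, and C4-C1, 2.46 Å, are about the same. Its exo path has distances of its own: C3-C5 at the transition state of path 2, 2.53 Å, is longer than C4-C1, 2.38 Å. Back at the pairing of path 3, the exo form remains: C3-C1 at the transition state of path 4, 2.39 Å, is shorter than C4-C5, 2.51 Å.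

Now the energies, from each barrier on to each ring. Here the level is ωB97M-V/def2-TZVP//B3LYP-D3(BJ)/def2-SVP in the gas phase, energies are told in electronic energy and a barrier is measured from the separated molecules, save where something else is named. Path 3 has a barrier of 3.7 kcal/mol in electronic energy above the separated molecules at ωB97M-V/def2-TZVP//B3LYP-D3(BJ)/def2-SVP in the gas phase on path 3. Its ring comes with a reaction energy of -73.0 kcal/mol in electronic energy between the separate, relaxed molecules of the two sides at ωB97M-V/def2-TZVP//B3LYP-D3(BJ)/def2-SVP in the gas phase on path 3. Path 1 has a barrier of 1.7 kcal/mol in electronic energy above the separated molecules at ωB97M-V/def2-TZVP//B3LYP-D3(BJ)/def2-SVP in the gas phase on path 1. Its ring comes with a reaction energy of -73.8 kcal/mol in electronic energy between the separate, relaxed molecules of the two sides at ωB97M-V/def2-TZVP//B3LYP-D3(BJ)/def2-SVP in the gas phase on path 1. Path 2 has a barrier of 2.4 kcal/mol in electronic energy above the separated molecules at ωB97M-V/def2-TZVP//B3LYP-D3(BJ)/def2-SVP in the gas phase on path 2. Its ring comes with a reaction energy of -73.1 kcal/mol in electronic energy between the separate, relaxed molecules of the two sides at ωB97M-V/def2-TZVP//B3LYP-D3(BJ)/def2-SVP in the gas phase on path 2. Path 4 has a barrier of 0.7 kcal/mol in electronic energy above the separated molecules at ωB97M-V/def2-TZVP//B3LYP-D3(BJ)/def2-SVP in the gas phase on path 4. Its ring comes with a reaction energy of -74.4 kcal/mol in electronic energy between the separate, relaxed molecules of the two sides at ωB97M-V/def2-TZVP//B3LYP-D3(BJ)/def2-SVP in the gas phase on path 4.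

How do the four barriers stand as a series? Across the paths they span a range of 3.0 kcal/mol between the lowest and the highest value of the barrier in electronic energy above the separated molecules at ωB97M-V/def2-TZVP//B3LYP-D3(BJ)/def2-SVP in the gas phase in the series. The highest barrier in electronic energy above the separated molecules at ωB97M-V/def2-TZVP//B3LYP-D3(BJ)/def2-SVP in the gas phase in the series is 3.7 kcal/mol, on path 3. And what of path 1, from one pairing, and path 4, from the other? The barrier in electronic energy above the separated molecules at ωB97M-V/def2-TZVP//B3LYP-D3(BJ)/def2-SVP in the gas phase of path 4 and that of path 1 lie 1.0 kcal/mol apart, which counts as about the same. Path 4 and path 1 lie too close to name a winner.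

Where do the saddle points stand on the way from the two molecules to the rings? The transition state is early in all four paths.

Within each path, how do the two new bonds stand against one another? At the transition state of path 3, C4-C5 and C3-C1 are about equally far along, and C3-C5 and C4-C1 are about equally far along at the transition state of path 1. C4-C1 and C3-C5 are about equally far along at the transition state of path 2, and C3-C1 and C4-C5 are about equally far along at the transition state of path 4.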